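In the step as drawn, `CC(C)(C)[N+:4](=[CH2:1])[O-:9].N#CC[C:7]#[CH:6]>>CC(C)(C)[N:4]1[CH2:1][C:7](CC#N)=[CH:6][O:9]1`, a tert-butyl group sits on N4, next to the methylene end C1 and the oxygen O9, and a cyanomethyl group sits on C7 of the alkyne, next to its terminal carbon C6. The step drawn here, read from left to right, is a 1,3-dipolar cycloaddition of a nitrone to an alkyne. On the left stand two separate molecules. The nitrone `[CH2:1]=[N+:4]([O-:9])C(C)(C)C` has C1 doubly bonded to N4, with a formal positive charge on N4 and a formal negative charge on O9. The alkyne `[CH:6]#[C:7]CC#N` has a triple bond between C7 and C6, and C6 bears the one alkyne hydrogen. On the right stands one molecule, `CC(C)(C)[N:4]1[CH2:1][C:7](CC#N)=[CH:6][O:9]1`, with no formal charges and a ring of five atoms: N4, C1, C7, C6 and O9. Two bonds are new on the product side. C1-C7 forms between the methylene end of the nitrone and the substituted alkyne carbon, and O9-C6 forms between the oxygen and the terminal alkyne carbon. No bond between two atoms is gone outright. C1-N4 drops to a single bond, and the triple bond C7-C6 is drawn double in the product. The cyano group stands one methylene carbon away from C7. For both reaction energies the reactant side's energy is taken off the product side's: a difference between the separate, relaxed molecules of the two sides; the geometries, the harmonic frequencies and the energies all come from one level, B3LYP-D3(BJ)/def2-SVP in the gas phase; the class is one in which two molecules become one. This step's reaction energy: -52.1 kcal/mol in electronic energy, -48.1 kcal/mol with zero-point energy; the correction is +4.0 kcal/mol. Zero-point energy is what vibrations hold even at absolute zero; where two molecules join, part of their translation and rotation turns into new vibrations, which add to the product side's zero-point energy. Over 22,029 computed steps of every class in which two molecules become one (up to 28 non-hydrogen atoms), +4.5 kcal/mol is the median correction, and from +3.4 kcal/mol to +5.6 kcal/mol lie four in five; a step of an unknown class can go by this: add 4.5 kcal/mol to its electronic reaction energy, give or take 1.1 kcal/mol. That count is mostly of cycloadditions, though, and a whole class of any kind can lie outside its margin. Within the class, over 424 counted steps, the correction has its median at +3.9 kcal/mol; +3.3 kcal/mol to +4.3 kcal/mol holds four of five; the step told here stands inside that range. With the class known, add 3.9 kcal/mol to a further step's electronic reaction energy to get the one with zero-point energy, with a margin of 0.6 kcal/mol, as far as that range reaches from the median; it is the correction's spread that the margin measures: how accurate the reaction energy is at this level is another matter. This step by the coarser rule: -47.6 kcal/mol, against -48.1 kcal/mol from the calculation, a gap of 0.5 kcal/mol, inside that rule's margin of 1.1 kcal/mol. The class's rule yields -52.1 kcal/mol plus 3.9 kcal/mol, that is -48.2 kcal/mol, and leaves 0.1 kcal/mol to the computed -48.1 kcal/mol: inside the class's margin of 0.6 kcal/mol; on this step the class's rule is the closer of the two.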